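The bonds to make and break come straight from the drawing, `F[C:2]F.COC[C:5](C)=[CH2:9]>>COC[C@@:5]1(C)[C:2](F)(F)[CH2:9]1`: C2-C9 and C2-C5 form, and nothing breaks. C9-C5 drops to a single bond. The product is drawn with a three-membered ring. As drawn, from left to right, this step is an addition of a singlet carbene to an alkene (cyclopropanation).

Partner A is `F[C:2]F`, which bears C2, and partner B is `[CH2:9]=[C:5](C)COC`, which bears C5 and C9. The groups can be read off the structures. C2 bears two fluorine atoms and nothing else. C9 is a methylene end with two hydrogens and no other group. C5 bears a methyl group and a methoxymethyl chain, whose ether oxygen is separated from C5 by one methylene carbon. The two ends of the double bond are therefore unlike, and the single carbon C2 has to bond to both. How far is C2 from each end at the transition state? How much of each new bond exists there? Which partner gives electrons, what does it cost to bend each partner into shape, and how high is the barrier?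

Start with the distances. The optimised structure has C2-C9 at 1.98 Å and C2-C5 at 2.58 Å at the transition state. The product end supplies the yardstick, with C2-C9 at 1.48 Å at the product end of the path and C2-C5 at 1.49 Å.

How much bond stands at those distances? The bond orders are of Wiberg's kind, in the IAO basis and the charges are IAO charges, at B3LYP-D3(BJ)/def2-SVP. The bond order of C2-C5 at the transition state, 0.31, is smaller than that of C2-C9, 0.46. Between the alkene carbons stands C9-C5 with a bond order of 1.48 at the transition state.

What share of the full change is that? C2-C9 has covered 44% of the way to its product bond order, and C2-C5 has covered 30% of the way to its product bond order.

Where between reactant and product does this point lie? On average the two forming bonds stand at 37% of their change in bond order. This is an early transition state, and the path runs in one stage.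

Which way has charge moved by then? Partner B has given up 0.17 e of charge at the transition state, and partner A has taken up 0.17 e of charge at the transition state.

What does the shaping of the partners cost? Energies enter here. The level is ωB97M-V/def2-TZVP//B3LYP-D3(BJ)/def2-SVP in the gas phase, the energies are given in free energy (harmonic, 1 M) and a barrier is counted from the separated molecules, unless something else is named. The two distortions stand side by side: the electronic distortion energy of partner A at B3LYP-D3(BJ)/def2-SVP in the gas phase, 1.4 kcal/mol, is smaller than that of partner B, 6.0 kcal/mol. Against them, the calculation finds an electronic interaction energy of -8.3 kcal/mol between the two distorted partners at the transition state at B3LYP-D3(BJ)/def2-SVP in the gas phase.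

How high is the barrier? The step faces an 18.7 kcal/mol barrier in free energy (harmonic, 1 M) above the separated molecules at ωB97M-V/def2-TZVP//B3LYP-D3(BJ)/def2-SVP in the gas phase.

Where does the step end? The calculation closes it with a reaction energy that comes to -36.0 kcal/mol in free energy (harmonic, 1 M) between the separate, relaxed molecules of the two sides at ωB97M-V/def2-TZVP//B3LYP-D3(BJ)/def2-SVP in the gas phase.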